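Two drawings lie in front of me: `[H]/[N:9]=[N:8]/[C:10](N)([NH:13]C)[NH:5]C>>C/[N:13]=[C:10](\N)[N:8]([NH2:9])[NH:5]C` is the first reaction and `[H]/N=[C:7](\C)[NH:1]/[C:12](C)=[CH:3]/C>>[H]/N=[C:7](\C)[CH:3](C)/[C:12](C)=[N:1]/[H]` is the second reaction. Which stands higher, in electronic energy and in free energy, the barrier of the first reaction, where a chain of three nitrogens grows out of a carbon that bears four nitrogens, or that of the second reaction, where an imidoyl unit moves from a nitrogen to a carbon, and by how much does the gap between the two differ from one kind of energy to the other?

I start with the first drawing and read the reactant atom by atom. The hub is a carbon, C10. Four nitrogens sit on it and nothing else. One of them is a plain amino group, and that group looks the same on both sides of the arrow. N5 is a methylamino nitrogen with one hydrogen of its own. N13 is a methylamino nitrogen too, and I call its hydrogen H13. N8 is the fourth nitrogen on C10. It is doubly bonded to N9, and N9 bears one hydrogen. So the reactant is a diazene unit on a carbon that also holds three amino-type nitrogens. Three carbons and five nitrogens make eight heavy atoms. Eleven hydrogens sit on them, each counted off the drawing.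

Now the changes. N8-N5 forms. N5-C10 breaks. N9-H13 forms. N13-H13 breaks. That makes two bonds formed and two broken. C10-N13 rises to a double bond. N8-N9 drops to a single bond. Two things travel. N5 goes with its methyl group from C10 to N8. H13 goes from N13 to N9. The reacting atoms form a ring of six atoms at the transition state: H13, N9, N8, N5, C10 and N13.

What stands at the end? C10 now holds three nitrogens: the amino group, N8, and N13, which keeps its methyl group and has lost its hydrogen. N8 holds C10, N9 and N5 by single bonds. N9 is now an amino end with two hydrogens. N5 keeps its methyl group and its hydrogen. The product has a chain of three nitrogens, N9, N8 and N5, with C10 on the middle one. That chain was absent at the start.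

Now the second drawing. Here I count six carbons and two nitrogens, again eight heavy atoms, and twelve hydrogens. C7 carries a methyl group, a doubly bonded nitrogen with one hydrogen, and N1. N1 keeps one hydrogen and joins C7 to C12. C12 carries a methyl group and is doubly bonded to C3. C3 bears one hydrogen and a methyl group. The reactant is an open chain with an imidoyl unit, C7 with its methyl group and its doubly bonded nitrogen, sitting on N1.

The changes here are these. C7-C3 forms. N1-C7 breaks. One bond forms and one breaks. N1-C12 rises to a double bond. C12-C3 drops to a single bond. The imidoyl unit has gone from N1 to C3, across C12. The reacting atoms form a ring of four atoms at the transition state: C7, N1, C12 and C3. N1 keeps its hydrogen from left to right, and C3 keeps its own. No bond to hydrogen forms or breaks in this drawing.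

At the end C3 carries a hydrogen, a methyl group, C7 and C12. C7 and C12 now look alike: each is a carbon with a methyl group and a doubly bonded nitrogen that bears one hydrogen. The product holds two such arms on C3, where the reactant held one.

Side by side, what do the two share? Each arrow runs from one molecule to one molecule. Each reactant is free of rings and holds eight heavy atoms. In each reaction a bond between a carbon and a nitrogen breaks, and a new double bond between a carbon and a nitrogen appears. In each a double bond of the reactant ends as a single bond. The differences are plain too. The first reaction joins two nitrogens; the second reaction joins two carbons. The first reaction moves a hydrogen between two nitrogens; the second reaction moves none. The ring of reacting atoms holds six atoms in one and four in the other. Five of the eight heavy atoms are nitrogens in the first reaction, two of the eight in the second.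

Between the two drawings, one or more of the bonds that form or break in the first reaction end at a hydrogen atom, in the second reaction none does; both start from one molecule and end as one; the two are paired because their electronic barriers lie within 5.0 kcal/mol, their heavy atoms within three, they share no molecule and are not of one class.

Each barrier is counted from the minimum at the reactant end of the path; all stand at ωB97M-V/def2-TZVP on geometries from B3LYP-D3(BJ)/def2-SVP in the gas phase. A frequency calculation at B3LYP-D3(BJ)/def2-SVP gives the zero-point and thermal terms; the temperature is 298.15 K. Six bonds change in the first drawing and four in the second.

From electronic energy to free energy, the first reaction's barrier in kcal/mol reads 57.6 (electronic energy), 53.7 (zero-point energy added), 53.7 (enthalpy), 53.8 (free energy, harmonic, 1 atm), 53.7 (free energy, low modes after Grimme, 1 M). The barrier of the second reaction, kind by kind, in kcal/mol: 59.8 (electronic energy), 57.4 (with zero-point energy), 57.0 (enthalpy), 58.3 (free energy, harmonic, 1 atm), 57.9 (free energy, low modes after Grimme, 1 M).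

Each drawing starts from a single molecule. From 1 atm to 1 M neither free-energy barrier moves: in each reaction one species becomes one saddle point. Apart from the standard state, the last step moves the first reaction's barrier by about 0.0 and the second's by about -0.4 kcal/mol: the low modes' treatment after Grimme.

The second reaction's barrier is the higher in both: by 2.2 kcal/mol in electronic energy and by 4.2 kcal/mol in free energy (low modes after Grimme, 1 M), a gap wider by 2.0 kcal/mol. Step by step, the first reaction's barrier less the second's changes by -1.5 with zero-point energy, by +0.4 on the way to enthalpy, by -1.2 on the way to free energy and by +0.3 kcal/mol in the last step: together -2.0 kcal/mol, from -2.2 kcal/mol in electronic energy to -4.2 kcal/mol in free energy (low modes after Grimme, 1 M); a plus raises the first reaction's barrier against the second's. The largest of the four parts is that of zero-point energy; that step leads in 74 of every 100 pairs of this kind (a hydrogen at the changing bonds in one reaction alone; both from one molecule to one) drawn as this one is, computed alike, in which one step leads at all. Zero-point energy shifts the first reaction's barrier by -3.9 and the second reaction's by -2.4 kcal/mol; 1.5 kcal/mol lies between the two steps, and the lower one is the first reaction's.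

N13-H13 breaks on one of the two methylamino arms of C10. Above 2,500 cm-1 the first reaction has eleven modes in the reactant and ten at the saddle point, the second twelve and twelve; in both the first count equals the number of bonds to hydrogen atoms; the first reaction has one such mode fewer at its saddle point and one bond to hydrogen that breaks, N13-H13; the second reaction has none fewer and none that breaks. Now the hydrogens on each drawing and everything else: of the two zero-point steps the modes above 2,500 cm-1 give -5.0 in the first reaction and -0.4 kcal/mol in the second, 4.6 kcal/mol apart, the lower in the first reaction; all other modes together give +1.1 in the first and -2.0 kcal/mol in the second. Back to my pair as drawn: in this pair, as in 79 of 100 of its kind, the lower zero-point step is that of the reaction with a hydrogen among the atoms whose bonds form or break; here every pair of the kind is counted, whichever step leads, and only the two zero-point steps are compared. Stretches of bonds to hydrogen make up the modes above 2,500 cm-1; the first reaction's saddle point has one such stretch fewer than the reactant, that of the bond to hydrogen that breaks, and that stretch's zero-point energy comes off the barrier; of the 4.6 kcal/mol that the modes above 2,500 cm-1 put between the two zero-point steps, all other modes together take back 3.1 kcal/mol.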